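As drawn, the dienophile `[CH2:6]=[C:2](Cl)C(=O)OC` carries a chlorine and an ester group on one alkene carbon, C2, while its other alkene carbon, C6, is a bare methylene end. The diene `[cH:4]1[cH:1][cH:3]o[cH:7]1` is a five-membered ring with one oxygen, and the two ring carbons bonded to that oxygen, C3 and C7, each bear one hydrogen. Two new bonds must form, C3-C6 and C7-C2. C6-C2 drops to a single bond, C1-C4 rises to a double bond, and C3-C1 and C4-C7 each drop to a single bond. With its labels, the exo path is `o1[cH:3][cH:1][cH:4][cH:7]1.COC(=O)[C:2](Cl)=[CH2:6]>>COC(=O)[C@:2]1(Cl)[C@@H:7]2O[C@@H:3]([CH:1]=[CH:4]2)[CH2:6]1`.

Both paths make and change these same bonds, and the fork lies in their names: the exo path ends at `COC(=O)[C@@:2]1(Cl)[CH2:6][C@@H:3]2[CH:1]=[CH:4][C@H:7]1O2`, the endo path at `COC(=O)[C@:2]1(Cl)[CH2:6][C@@H:3]2[CH:1]=[CH:4][C@H:7]1O2`, two products that differ in the configuration at C2. On each path the reacting atoms form a ring of six atoms at the transition state, and in each transition state the ester carbonyl group is s-cis to the reacting C6-C2 double bond.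

The forecaster reasoned that the two paths would differ only in which group on C2 lay over the furan ring. It thought that the ester group would gain a weak stabilising contact in the endo path, and that the compact chlorine would repel the ring only modestly in the exo path. The forecaster judged that neither path would put both groups in a bad place. The forecaster argued that any penalty and any benefit from these contacts would be small for this diene. The forecaster expected that the two barriers would lie very close.

Energies are given in electronic energy at ωB97M-V/def2-TZVP//B3LYP-D3(BJ)/def2-SVP in the gas phase, unless something else is named, and a barrier is counted from the separated molecules. The blind forecast that the two barriers would come out about the same holds: the barrier in electronic energy above the separated molecules at ωB97M-V/def2-TZVP//B3LYP-D3(BJ)/def2-SVP in the gas phase on the exo path, 19.2 kcal/mol, and that on the endo path, 18.6 kcal/mol, are about the same.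

How far have the two forming bonds come on each path? The bond orders are of Wiberg's kind, in the IAO basis, at B3LYP-D3(BJ)/def2-SVP. In the calculation, the forming bonds stand at 1.87 Å for C3-C6 and 2.48 Å for C7-C2 at the exo transition state, and on the other path at 1.89 Å for C3-C6 and 2.43 Å for C7-C2 at the endo transition state. Taking the two bonds of each path in turn, at the exo transition state, C3-C6 is further along than C7-C2, and at the endo transition state, C3-C6 is further along than C7-C2. As for the place of the saddle point between the two sides of the reaction, the transition state is central in both paths. Set side by side, the two paths are about the same in the C3-C6 distance, the mean share of their change in bond order that the two forming bonds have made and the synchronicity, all at the transition state. The bond at the carbon that carries the chlorine and the ester group remains to be compared: C7-C2 at the endo transition state, 2.43 Å, is shorter than that bond at the exo transition state, 2.48 Å.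

Now the energies again. Stated as a gap, the barrier in electronic energy above the separated molecules at ωB97M-V/def2-TZVP//B3LYP-D3(BJ)/def2-SVP in the gas phase of the endo path and that of the exo path lie 0.6 kcal/mol apart, which counts as about the same. The endo path and the exo path lie too close to name a winner. The two products can be set beside each other as well: the reaction energy in electronic energy between the separate, relaxed molecules of the two sides at ωB97M-V/def2-TZVP//B3LYP-D3(BJ)/def2-SVP in the gas phase on the exo path, -14.2 kcal/mol, and that on the endo path, -14.4 kcal/mol, are about the same. A second pair of barrier values completes the comparison: the barrier in electronic energy above the separated molecules at B3LYP-D3(BJ)/def2-SVP in the gas phase on the exo path, 14.5 kcal/mol, and that on the endo path, 14.3 kcal/mol, are about the same.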